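Let us begin at the reactant end of the path, with every bond as drawn. You have this reaction in front of you: `CC(=O)N(C)[C:5](=[CH2:2])[N-:9][N+:6]#[C:4]c1ccccc1>>CC(=O)N(C)[C:5]1=[N:9][N:6]=[C:4](c2ccccc2)[CH2:2]1`. As drawn, from left to right, this step is a 1,5-electrocyclisation of an N-vinyl nitrile imine.

Take the left side atom by atom. C5 is bonded to three neighbours: the amide nitrogen with its methyl and acetyl groups, the methylene end C2 through a double bond, and N9. N9 bears the formal negative charge. Beside it stands N6 with the formal positive charge, and N6 is joined by a triple bond to C4. C4 carries the phenyl ring.

Now turn to the right side. The formal charges are gone there, and the product holds a five-membered ring. Walk round it with me: C5, N9, N6, C4, C2, and back to C5. C4-C2 closes it, and you can see that it is the one new bond of this step. It joins the carbon with the phenyl ring to the methylene end. Look next at the bonds around it. C5-C2 drops to a single bond. N9-C5 rises to a double bond. C4-N6 is a triple bond on the left and a double bond on the right. The amide nitrogen stays on C5, the phenyl ring stays on C4, and no hydrogen moves.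

So C4-C2 is the bond to follow along the path. You need two conventions for that. Charges are IAO charges and bond orders are Wiberg bond orders in the IAO basis. Also, energies are given in electronic energy at B3LYP-D3(BJ)/def2-SVP in the gas phase, unless something else is named, and a barrier is counted from the minimum at the reactant end of the path.

Where do C4 and C2 stand near the start of the stretch in which the bonds change? 3% into the stretch of the path in which the bonds change, the electronic energy at B3LYP-D3(BJ)/def2-SVP in the gas phase stands at 11.2 kcal/mol above the minimum at the reactant end of the path; C4-C2 is 2.74 Å long (bond order 0.12).

Where does the transition state lie? The transition state lies at 31% of the stretch of the path in which the bonds change. Judged by how far the bond change has come at the transition state, 24% (under 40% early, over 60% late), the transition state is early; the per cent of the stretch says where it lies on the way, which is another measure.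

And what do you find for C4-C2 at that saddle point? 31% into the stretch of the path in which the bonds change, the electronic energy at B3LYP-D3(BJ)/def2-SVP in the gas phase stands at 14.0 kcal/mol above the minimum at the reactant end of the path; C4-C2 is 2.46 Å long (bond order 0.29).

How high is the barrier? The calculation gives a 14.0 kcal/mol barrier in electronic energy above the minimum at the reactant end of the path at B3LYP-D3(BJ)/def2-SVP in the gas phase. Beside it stands an 11.7 kcal/mol barrier in electronic energy above the minimum at the reactant end of the path at ωB97M-V/def2-TZVP//B3LYP-D3(BJ)/def2-SVP in the gas phase.

At which point of the stretch is the new bond at the middle of its change? C4-C2 reaches half of its change at 51% of the stretch of the path in which the bonds change.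

Now return to C4-C2 once more. 75% into the stretch of the path in which the bonds change, the electronic energy at B3LYP-D3(BJ)/def2-SVP in the gas phase stands at 4.2 kcal/mol below the minimum at the reactant end of the path; C4-C2 is 1.94 Å long (bond order 0.80). The point at 75% of that stretch is not the path's end: its energy stands 38.0 kcal/mol above the minimum at the product end of the path. For the whole step the calculation finds a reaction energy in electronic energy between the minima at the two ends of the path at B3LYP-D3(BJ)/def2-SVP in the gas phase that comes to -42.2 kcal/mol. B3LYP-D3(BJ)/def2-SVP puts this step's reaction energy too high: on the same geometries ωB97M-V/def2-TZVP gives -51.5 kcal/mol.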